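The forecaster could see the drawn structures, the bonds that change, the level and the medium, and it could see no number of the calculation. What lay before it is this step: `COc1ccc([N:6]=[N+:4]=[N-:1])cc1.CS[C:9]#[CH:3]>>COc1ccc(-[n:6]2[n:4][n:1][cH:3][c:9]2SC)cc1`. The step drawn here, read from left to right, is a 1,3-dipolar cycloaddition of an azide to an alkyne. Partner A is `COc1ccc([N:6]=[N+:4]=[N-:1])cc1`, which bears N1, N4 and N6, and partner B is `[CH:3]#[C:9]SC`, which bears C3 and C9.

The drawing settles the connections. N6 carries the aryl ring with its methoxy group in the para position, C9 carries the methylthio group and C3 carries a hydrogen. N6-C9 and N1-C3 form, and the two new bonds close a five-membered ring that also holds N4.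

How high should the barrier be? The forecaster reasoned that both partners must lose their linear shapes and that partner A must bend before the new bonds gain much strength. It expected that cost to set the height of the barrier above the complex of the two partners.

Which forming bond should be the shorter at the saddle point? The forecaster reasoned that the terminal N1 is the more reactive end of partner A and that C3 carries only a hydrogen. It reasoned that N6-C9 joins two substituted atoms. It expected N1-C3 to be the shorter bond and N6-C9 to stay noticeably longer.

And the look of the transition state? The forecaster pictured partner A as already bent and partner B as partly bent at that point. It concluded that the transition state would be central between reactants and product.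

Now the calculation. What shape does the path take? The path runs in one stage.

How long are the forming bonds at the saddle point? The optimised structure has N6-C9 measuring 2.27 Å at the transition state. The forecast of 2.35 Å for N6-C9 proved 0.08 Å too long, which counts as a hit. At the other end of the new ring it has N1-C3 measuring 2.08 Å. The forecast of 2.15 Å for N1-C3 proved 0.07 Å too long, which counts as a hit. The ring of the product has N6-C9 measuring 1.37 Å at the product end of the path and N1-C3 measuring 1.36 Å.

How far have the bonds come at the saddle point? Bond orders are Wiberg bond orders in the IAO basis and charges are IAO charges, at B3LYP-D3(BJ)/def2-SVP. The forming bonds show an N6-C9 bond order of 0.24 at the transition state and an N1-C3 bond order of 0.34. Partner A shows an N6-N4 bond order of 1.44 and an N4-N1 bond order of 2.10. Partner B shows a C9-C3 bond order of 2.45. Measured from end to end of the path, N6-C9 has made 19% of its change in bond order, and N1-C3 has made 25% of its change in bond order. On average the two forming bonds stand at 22% of their change in bond order. The blind forecast that the transition state would be central does not hold: the saddle point is early.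

What happens to the charges on the atoms that meet? On partner A the path shows N6 with a charge of -0.25 e at the reactant end of the path and N6 with a charge of -0.18 e at the transition state. For the terminal atom of that partner it shows N1 with a charge of -0.19 e at the reactant end of the path and N1 with a charge of -0.14 e at the transition state. On partner B it shows C9 with a charge of -0.20 e at the reactant end of the path and C9 with a charge of -0.18 e at the transition state. The terminal carbon has C3 with a charge of -0.24 e at the reactant end of the path and C3 with a charge of -0.24 e at the transition state.

What does it cost to bring the partners to this geometry? For the energies, here the level is ωB97M-V/def2-TZVP//B3LYP-D3(BJ)/def2-SVP in the gas phase, energies are told in enthalpy and a barrier is measured from the complex of the two partners, save where something else is named. The electronic distortion energy of partner A at B3LYP-D3(BJ)/def2-SVP in the gas phase, 18.4 kcal/mol, is larger than that of partner B, 8.2 kcal/mol. Set against the two costs stands an electronic interaction energy of -14.1 kcal/mol between the two distorted partners at the transition state at B3LYP-D3(BJ)/def2-SVP in the gas phase. The 18.4 kcal/mol of electronic energy to distort partner A, the 8.2 kcal/mol of electronic energy to distort partner B and the electronic interaction energy of -14.1 kcal/mol between them add up to the barrier of 12.5 kcal/mol in electronic energy above the separated molecules at B3LYP-D3(BJ)/def2-SVP in the gas phase.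

Where does the path end in energy? The step has a reaction energy of -64.3 kcal/mol in enthalpy between the minima at the two ends of the path at ωB97M-V/def2-TZVP//B3LYP-D3(BJ)/def2-SVP in the gas phase.

That leaves the height of the saddle point. The calculation gives a 22.3 kcal/mol barrier in enthalpy above the complex of the two partners at ωB97M-V/def2-TZVP//B3LYP-D3(BJ)/def2-SVP in the gas phase. The blind forecast of 22.0 kcal/mol for the barrier in enthalpy above the complex of the two partners at ωB97M-V/def2-TZVP//B3LYP-D3(BJ)/def2-SVP in the gas phase proved 0.3 kcal/mol too low, which counts as a hit.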